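`CC(C)(C)/[CH:1]=[CH:8]/[CH2:6][SiH:3](C)C>>CC(C)(C)[C@H:1]([SiH:3](C)C)[CH:8]=[CH2:6]`

`C[SiH:3](C)[CH2:6]/[CH:8]=[CH:1]/c1ccc([N+](=O)[O-])cc1>>C[SiH:3](C)[C@@H:1](c1ccc([N+](=O)[O-])cc1)[CH:8]=[CH2:6]`

As drawn, from left to right, either reaction is a 1,3-silyl shift of an allylsilane.

One swap separates the two structures: the group on C1 is tert-butyl in the tert-butyl member and 4-nitrophenyl in the 4-nitrophenyl member. Everything else in the two reactants is shared. Each has a dimethylsilyl group, silicon Si3 with two methyl groups and one hydrogen, attached to the methylene carbon C6. C6 is bonded to C8, and C8 is joined to C1 by a double bond, drawn trans. C1 carries one hydrogen plus the varied group. Note for later: Si3 hangs off one end of the three-carbon chain C6, C8, C1, and the varied group hangs off the other.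

The bond changes are the same in both members. Si3-C1 forms, Si3-C6 breaks, C8-C1 drops to a single bond and C6-C8 rises to a double bond. The varied group stands directly on C1, an atom that gains a bond, the new one to silicon. In the tert-butyl member the atom attached to C1 is a quaternary carbon. In the 4-nitrophenyl member it is a benzene ring carbon, and the nitro group sits on the opposite ring carbon, further off from the reacting atoms.

In each product C1 is a stereocentre, drawn with a defined configuration, bearing hydrogen, the varied group, the dimethylsilyl group and C8. C8 and C6 make up a vinyl group, with C6 as its terminal methylene.

A barrier means, for both members, the height above the reactant at its lowest located minimum; the energies in both media rest on the geometries optimised in the gas phase; every barrier below is an electronic energy at B3LYP-D3(BJ)/def2-SVP; at 1.0 kcal/mol or less a gap counts as too close to call. The tert-butyl member's barrier stands at 52.1 kcal/mol and the 4-nitrophenyl member's at 45.6 kcal/mol in the gas phase; between the two lies a gap of 6.5 kcal/mol, the 4-nitrophenyl member being the lower. In a conductor-like polarizable continuum model of acetonitrile the calculation gives 51.6 kcal/mol for the tert-butyl member and 42.8 kcal/mol for the 4-nitrophenyl member, a gap of 8.8 kcal/mol with the 4-nitrophenyl member as the lower. Between the gas phase and the conductor-like model of acetonitrile the two barriers move by -0.5 kcal/mol (the tert-butyl member) and -2.8 kcal/mol (the 4-nitrophenyl member): the gap (the 4-nitrophenyl member's barrier less the tert-butyl member's) goes from -6.5 kcal/mol to -8.8 kcal/mol and so moves by 2.3 kcal/mol. For the 245 pairs counted in this class, which 186 reactions make up, the same change of medium moves a barrier by 1.1 kcal/mol in the median and a pair's gap by 0.3 kcal/mol, sizes without sign; eight of ten gaps move by 0.9 kcal/mol or less; among the 158 pairs with a called gap in the gas phase the order is the same in the conductor-like model of acetonitrile for 152, the other way round for none and too close to call for 6; this pair is among those counted. When a further pair of the class is taken up, the gap in the conductor-like model of acetonitrile is usually found within 0.9 kcal/mol of the gap in the gas phase; a single barrier is another matter: its median move, 1.1 kcal/mol, is at least twice the gap's, 0.3 kcal/mol; how true the continuum model is lies outside these numbers. For this pair the gap's move is 2.3 kcal/mol: beyond the 0.9 kcal/mol that covers eight cases of ten; the pair's order holds: the 4-nitrophenyl member has the lower barrier in the gas phase and in the conductor-like model of acetonitrile.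

How often such an estimate holds was counted on some computed cases of the class; for further cases it may hold less often.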